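`N#Cc1ccc([C:9]2=[CH:5][C@@H:10]3[CH:6]=[CH:8][C@H:3]2[CH2:4][CH2:11]3)cc1>>N#Cc1ccc(-[c:9]2[cH:5][cH:10][cH:6][cH:8][cH:3]2)cc1.[CH2:4]=[CH2:11]`

`FC(F)[C:9]1=[CH:5][C@@H:10]2[CH:6]=[CH:8][C@H:3]1[CH2:4][CH2:11]2>>FC(F)[c:9]1[cH:5][cH:10][cH:6][cH:8][cH:3]1.[CH2:4]=[CH2:11]`

One class holds both reactions shown: taken from left to right as drawn, either one is a retro-Diels-Alder loss of an alkene from a bicyclooctadiene to an arene.

Both reactions have one skeleton on the left-hand side: a bicyclooctadiene with C3 and C10 as bridgeheads, spanned by three two-carbon bridges. C5-C9 and C8-C6 are drawn double, and C4-C11 is drawn single. This one molecule stands on the left-hand side of each reaction. Two molecules stand on the right-hand side: ethene, made of C4 and C11, and a benzene ring, made of C3, C5, C6, C8, C9 and C10. Two bonds are gone on the right-hand side: C10-C11 and C3-C4. C4-C11 rises to a double bond. In the benzene ring, C10-C5, C10-C6, C9-C3 and C3-C8, single on the left-hand side, gain double-bond character. C5-C9 and C8-C6, double on the left-hand side, are ring bonds of the arene on the right-hand side. One group is changed, and it is bonded to C9 on both sides. The 4-cyanophenyl member carries there a phenyl ring with a cyano group at its para position; the difluoromethyl member carries a carbon with two fluorine atoms and one hydrogen. C9 is itself an atom of C5-C9 and C9-C3, and it is next to C3, one end of the broken bond C3-C4. C10 stands one atom beyond C5 from C9. On the right-hand side the group is the substituent of the benzene ring at C9, and ethene carries none.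

Lower means more negative or less positive, and a lower member is named only where the two differ by more than 1.0 kcal/mol; the four reaction energies are electronic energies, computed for the gas phase; both reaction energies are defined alike: the difference between the separate, relaxed molecules of the two sides, with the left-hand side subtracted; at neither level is a structure relaxed again: reactants and products stand as optimised at B3LYP-D3(BJ)/def2-SVP. The 4-cyanophenyl member's reaction energy at B3LYP-D3(BJ)/def2-SVP amounts to -1.5 kcal/mol, the difluoromethyl member's to -0.6 kcal/mol: too close to call, the difference being 0.9 kcal/mol. The reaction energies at ωB97M-V/def2-TZVP are 1.8 kcal/mol (the 4-cyanophenyl member) and 3.3 kcal/mol (the difluoromethyl member); the 4-cyanophenyl member's reaction energy is the lower of the two, by 1.5 kcal/mol. The difference, the difluoromethyl member's reaction energy less the 4-cyanophenyl member's, is what a formal exchange would cost or give: the difluoromethyl member's reaction forwards together with the 4-cyanophenyl member's backwards. On going from B3LYP-D3(BJ)/def2-SVP to ωB97M-V/def2-TZVP the reaction energy of the 4-cyanophenyl member shifts by +3.3 kcal/mol, the one of the difluoromethyl member by +3.9 kcal/mol; the difference was +0.9 kcal/mol and becomes +1.5 kcal/mol: a change of 0.6 kcal/mol. From 110 reactions of this class 130 pairs were formed and counted: the median sizes are 4.4 kcal/mol for the shift of a reaction energy and 0.3 kcal/mol for the change of a difference; in eight pairs out of ten the change stays at 0.8 kcal/mol or less; of 70 pairs with a lower member at B3LYP-D3(BJ)/def2-SVP, that member is still the lower at ωB97M-V/def2-TZVP in 57, the other one in none, and the call is too close in 13; this pair was itself counted for the class. On a further pair from this class, the difference at B3LYP-D3(BJ)/def2-SVP serves as the estimate at ωB97M-V/def2-TZVP, to within 0.8 kcal/mol eight times out of ten; of the 70 ranked pairs the ranking survives in 57; one reaction energy alone shifts by 4.4 kcal/mol in the median, at least double the 0.3 kcal/mol of a difference; the counts compare one setting with the other and give no verdict on either level. Carried over unchanged, this pair's difference would be off by 0.6 kcal/mol, within the 0.8 kcal/mol allowed; at B3LYP-D3(BJ)/def2-SVP no lower member can be named, while at ωB97M-V/def2-TZVP the 4-cyanophenyl member lies lower.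

How often such an estimate holds was counted on some computed cases of the class; for further cases it may hold less often.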